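Let us put the reaction on the board and read it slowly: `[CH2:2]=[NH+:4][CH2-:7].CO[CH:6]=[CH2:8]>>CO[C@@H:6]1[CH2:7][NH:4][CH2:2][CH2:8]1`. Take the left partner, `[CH2:2]=[NH+:4][CH2-:7]`. It is a chain of three heavy atoms. At one end stands C2, a methylene carbon joined by a double bond to N4. N4, in the middle, carries one hydrogen and the formal positive charge. At the other end stands C7, a methylene carbon with the formal negative charge, joined to N4 by a single bond. So the two charges sit on neighbouring atoms, and the molecule as a whole is neutral.

The right partner is `CO[CH:6]=[CH2:8]`. Here C6 carries the methoxy group, through its oxygen, and one hydrogen. C8, its partner in the double bond, is a bare methylene end. Of the four carbons that react, C6 is the only one with a group other than hydrogen on it.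

Now the bonds as drawn. C2 must join C8, and C7 must join C6, so two bonds form, one at each end of the chain: C2-C8 and C7-C6. In the drawing, C2-N4 drops to a single bond, and C8-C6 drops to a single bond. The product is `CO[C@H:6]1[CH2:8][CH2:2][NH:4][CH2:7]1`, a five-membered ring with the methoxy group as its one substituent. Going round that ring we meet C6, C7, N4, C2 and C8. N4 is now a neutral nitrogen that keeps its hydrogen, and C6 bears four different groups.

The step drawn here, read from left to right, is a 1,3-dipolar cycloaddition of an azomethine ylide to an alkene. The path before us is the endo one, and at its transition state the reacting atoms form a ring of five atoms.

From here on we need the calculation. Unless something else is named, barriers are counted from the complex of the two partners and given in electronic energy, in the gas phase, at B3LYP-D3(BJ)/def2-SVP. For the bonds, the charges are IAO charges and the bond orders are of Wiberg's kind, in the IAO basis.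

Our attention goes to the pairs C2 and C8, C7 and C6. In the calculation, once 2% of the stretch of the path in which the bonds change lies behind, the electronic energy at B3LYP-D3(BJ)/def2-SVP in the gas phase has come to 4.6 kcal/mol above the complex of the two partners; C2-C8 measures 2.95 Å (bond order 0.05), C7-C6 measures 2.95 Å (0.05).

Where does the transition state lie? The transition state is reached at 41% of the stretch of the path in which the bonds change. How high does the energy stand at that point? The calculation gives an 8.6 kcal/mol barrier at B3LYP-D3(BJ)/def2-SVP in the gas phase, in electronic energy, above the complex of the two partners. Beside it stands a 7.6 kcal/mol barrier at ωB97M-V/def2-TZVP//B3LYP-D3(BJ)/def2-SVP in the gas phase, in electronic energy, above the complex of the two partners.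

How far have the two forming bonds come at the transition state? The two forming bonds have made 27% of their change in bond order at the transition state, on average: by that measure (under 40% early, over 60% late) it is early; where it lies on the way, in per cent of the stretch, is another measure. The path runs in one stage.

We turn again to C2-C8 and C7-C6. On the computed path, once 97% of the stretch of the path in which the bonds change lies behind, the electronic energy at B3LYP-D3(BJ)/def2-SVP in the gas phase has come to 44.0 kcal/mol below the complex of the two partners; C2-C8 measures 1.67 Å (bond order 0.94), C7-C6 measures 1.77 Å (0.89). The path goes on beyond the point at 97% of that stretch: the energy there is still 11.9 kcal/mol above the minimum at the product end of the path. The calculation arrives at a reaction energy of -55.9 kcal/mol at B3LYP-D3(BJ)/def2-SVP in the gas phase, in electronic energy, between the minima at the two ends of the path. For steps of this kind the more reliable ωB97M-V/def2-TZVP puts the reaction energy about 9 kcal/mol lower than B3LYP-D3(BJ)/def2-SVP does, which would make it about -65 kcal/mol for this step.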